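I start at the reactant end, with two separate molecules and every bond still as drawn. One is `[CH:3]#[N+:7][NH-:4]`. It is a chain of three heavy atoms: C3 at one end, N7 in the middle with a formal positive charge, N4 at the other end with a formal negative charge. The other is `C/[CH:1]=[CH:8]/C=O`. It has a double bond between C1 and C8. C1 carries the methyl group. C8 carries the aldehyde group.

Now the product, `C[C@H:1]1[CH:3]=[N:7][NH:4][C@@H:8]1C=O`. I walk round its ring: C1, C3, N7, N4, C8, and back to C1. That is a ring of five atoms. I compare it with the reactants, bond by bond. C3-C1 forms. N4-C8 forms. C3-N7 is drawn triple at the start and double in the ring. C1-C8 drops to a single bond. The methyl group stays on C1 and the aldehyde group stays on C8.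

I write my questions down and leave them open. Where do the two ends of the chain stand relative to C1 and C8 near the start of the bond changes? How high is the barrier? Where on the path does the transition state lie? Do the two new bonds change together or one after the other? And where do the atoms stand near the product end?

I need conventions to go on. For energies: unless something else is named, an energy here is an electronic energy at B3LYP-D3(BJ)/def2-SVP in the gas phase, and a barrier is counted from the complex of the two partners. For the bonds: charges are IAO charges and bond orders are Wiberg bond orders in the IAO basis.

I go to the start of the stretch and look at the two gaps that have to close. The calculation finds that at 3% of the stretch of the path in which the bonds change the electronic energy at B3LYP-D3(BJ)/def2-SVP in the gas phase is 5.1 kcal/mol above the complex of the two partners, with C3-C1 at 2.65 Å (bond order 0.08), N4-C8 at 2.83 Å (0.04).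

Next I want the top of the profile. The computed path has a barrier of 8.8 kcal/mol in electronic energy above the complex of the two partners at B3LYP-D3(BJ)/def2-SVP in the gas phase. A single point on the same geometry yields a barrier of 9.8 kcal/mol in electronic energy above the complex of the two partners at ωB97M-V/def2-TZVP//B3LYP-D3(BJ)/def2-SVP in the gas phase.

How far along is that top? In the calculation the transition state lies at 30% of the stretch of the path in which the bonds change. The reacting atoms form a ring of five atoms there, with the aldehyde carbonyl group s-cis to the reacting C1-C8 double bond.

Now the sequence question. I have two new bonds, one carbon to carbon and one nitrogen to carbon. Which of them changes when? Along the path C3-C1 changes before N4-C8.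

I move on to the product end. What I look at there is again the pair of new bonds, and the energy. Close to the finished ring, at 96% of the stretch of the path in which the bonds change the electronic energy at B3LYP-D3(BJ)/def2-SVP in the gas phase is 37.8 kcal/mol below the complex of the two partners, with C3-C1 at 1.52 Å (bond order 0.98), N4-C8 at 1.69 Å (0.85).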